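Notes on one step, for later: `COC(OC)/[CH:8]=[CH:1]/[CH2:5][S@:9](C)=[O:7]>>COC(OC)[C@@H:8]([CH:1]=[CH2:5])[O:7][S:9]C`.

The forecaster pictured one cyclic shift on seeing these structures. It reasoned that the bond changes would run in one motion through a ring of five atoms: S9, C5, C1, C8 and O7.

As drawn, from left to right, this step is a [2,3]-sigmatropic rearrangement of an allylic sulfoxide or selenoxide (the Mislow-Evans type).

Now the drawing itself. Sulfur carries a methyl group, O7 and C5. From S9 the chain runs to C5, then to C1, then to C8, and C8 bears the dimethoxymethyl group. O7 reaches from S9 across to C8, so the chain closes on itself. As drawn, C8-O7 forms and C5-S9 breaks. C1-C5 rises to a double bond, C8-C1 drops to a single bond, and S9-O7 drops to a single bond. In the product, sulfur keeps only the methyl group and O7, C5 is a methylene end, and C8 holds O7, C1, the dimethoxymethyl group and one hydrogen. The drawing has a stereo mark on sulfur in the reactant and one on C8 in the product.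

Back to the forecast. The forecaster reasoned that the sulfoxide would be the more stable end of the equilibrium. It expected the product to lie uphill of the sulfoxide, and it thought that would push the barrier counted from the sulfoxide upward. The forecaster pictured a transition state with the new carbon-oxygen bond substantially formed and the carbon-sulfur bond well stretched. It guessed one length for each of those two bonds. The forecaster judged that bond making and bond breaking would be roughly equally advanced, and it concluded that the transition state would be central.

Now the calculation, starting with the bond that has to break. The reactant has a C5-S9 distance of 1.88 Å at the reactant end of the path, and the saddle point has a C5-S9 distance of 2.51 Å at the transition state. The forecast of 2.35 Å for C5-S9 is 0.16 Å shorter than the calculated value.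

Next, the other side of the ring, where O7 meets C8. Here the optimised structure has a C8-O7 distance of 2.09 Å. The forecast of 2.05 Å for C8-O7 is 0.04 Å shorter than the calculated value and counts as a hit. The path closes with a C8-O7 distance of 1.44 Å at the product end of the path.

Then the question of how far each bond has come. Bond orders are Wiberg bond orders in the IAO basis and charges are IAO charges, at B3LYP-D3(BJ)/def2-SVP. The saddle point has a bond order of 0.34 for C8-O7 at the transition state and a bond order of 0.34 for C5-S9. Along the chain it shows a bond order of 1.49 for C1-C5, a bond order of 1.44 for C8-C1 and a bond order of 1.16 for S9-O7. C8-O7 has covered 35% of the way to its product bond order, and C5-S9 has covered 59% of the way to its product bond order. At the transition state, C8-O7 is less advanced than C5-S9. Bond making and bond breaking are thus less evenly advanced than the forecaster had guessed. On average the two forming and breaking bonds stand at 47% of their change in bond order at the transition state. The blind forecast that the transition state would be central holds: the transition state is central.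

Charges, reactant beside saddle point, for the two atoms of the sulfur-oxygen unit. S9 carries a charge of 1.04 e on S9 at the reactant end of the path, then a charge of 0.67 e on S9 at the transition state. O7 carries a charge of -0.87 e on O7 at the reactant end of the path, then a charge of -0.70 e on O7 at the transition state.

Last come the energies. Unless something else is named, an energy here is a free energy (harmonic, 1 atm) at ωB97M-V/def2-TZVP on geometries from B3LYP-D3(BJ)/def2-SVP in the gas phase, and a barrier is counted from the minimum at the reactant end of the path. For the whole step the calculation has a reaction energy in free energy (harmonic, 1 atm) between the minima at the two ends of the path at ωB97M-V/def2-TZVP//B3LYP-D3(BJ)/def2-SVP in the gas phase that comes to 2.7 kcal/mol.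

Now the climb itself. With the saddle point and the minima on both sides kept as optimised at B3LYP-D3(BJ)/def2-SVP, the barrier in free energy (harmonic, 1 atm) above the minimum at the reactant end of the path in the gas phase comes to 12.2 kcal/mol at B3LYP-D3(BJ)/def2-SVP, 25.5 kcal/mol at M06-2X/def2-TZVP, 23.5 kcal/mol at PBE0-D3(BJ)/def2-TZVP, 21.2 kcal/mol at ωB97X-D/6-311+G(d,p) and 26.1 kcal/mol at ωB97M-V/def2-TZVP. The blind forecast of 26.0 kcal/mol for the barrier in free energy (harmonic, 1 atm) above the minimum at the reactant end of the path at ωB97M-V/def2-TZVP//B3LYP-D3(BJ)/def2-SVP in the gas phase lies 0.1 kcal/mol under the calculated value and counts as a hit.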